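The question is which bonds change in the step `C[C:8]1=[CH:9][CH:1]=[C:2](F)[CH2:5][S:10](=O)(=O)[CH2:4]1>>C[C:8](/[CH:9]=[CH:1]\[C:2](F)=[CH2:5])=[CH2:4].O=[S:10]=O`, and what the calculation gives for its reaction energy. The sulfur atom S10 of `C[C:8]1=[CH:9][CH:1]=[C:2](F)[CH2:5][S:10](=O)(=O)[CH2:4]1` carries two oxygens and is bonded to two methylene carbons, C4 and C5. C5 stands next to C2, which bears the fluorine, and C4 stands next to C8, which bears the methyl group. As drawn, from left to right, this step is a cheletropic loss of sulfur dioxide from a 2,7-dihydrothiepine 1,1-dioxide to a hexa-1,3,5-triene whose middle double bond is cis along the chain. The reactant's ring has seven members, six carbons and one sulfur. Both C4-S10 and C5-S10 break in the same step, and S10 leaves with its two oxygens as sulfur dioxide, `O=[S:10]=O`. The other product, `C[C:8](/[CH:9]=[CH:1]\[C:2](F)=[CH2:5])=[CH2:4]`, is an open chain of six carbons with C4 and C5 as its methylene ends. No two atoms that stand apart in the reactant are bonded in the products. Three double bonds are new: C5-C2 rises to a double bond, C1-C9 rises to a double bond, and C8-C4 rises to a double bond. The two double bonds of the ring are gone: C2-C1 drops to a single bond, and C9-C8 drops to a single bond. On the product side, the fluorine-bearing C2 is double-bonded to the methylene end C5, and the methyl-bearing C8 is double-bonded to the methylene end C4. A single level serves throughout, B3LYP-D3(BJ)/def2-SVP in the gas phase, for geometries and harmonic frequencies too; throughout this class one molecule becomes two; a reaction energy here is the product side's energy less the reactant side's, taken between the separate, relaxed molecules of the two sides; 298.15 K, every species an ideal gas at 1 atm. The correction of this step is -17.6 kcal/mol: its reaction energy is 16.0 kcal/mol in electronic energy and -1.6 kcal/mol in free energy. One molecule ends as two, so vibration has turned into free motion: the entropy term alone comes to -15.1 kcal/mol; the remaining -2.5 kcal/mol of the correction comes from zero-point energy and thermal enthalpy. For the 8,144 computed steps of whatever class in which one molecule becomes two, the largest with 24 non-hydrogen atoms, the middle one of the corrections is -15.1 kcal/mol; four in five stay between -17.1 kcal/mol and -13.3 kcal/mol; without a class to go by, the estimate is the electronic reaction energy less 15.1 kcal/mol, give or take 2.0 kcal/mol. That margin comes from the steps counted, most of which lose a small molecule, and does not hold for every class: many steps that split a molecule take off about 18 kcal/mol. For the 137 steps counted in this class alone the correction has a median of -18.0 kcal/mol and spans -18.7 kcal/mol to -17.6 kcal/mol in four cases of five; the step told here stands at the upper end of that range. The class's rule gives a further step's reaction energy in free energy as its electronic reaction energy less 18.0 kcal/mol, give or take 0.7 kcal/mol, that range's farthest reach from its median; such a margin covers the correction alone and says nothing of how accurate either reaction energy is. On this step the coarser rule gives 0.9 kcal/mol against -1.6 kcal/mol computed: 2.5 kcal/mol apart, outside the coarser rule's margin of 2.0 kcal/mol. With the class's median instead, 16.0 kcal/mol less 18.0 kcal/mol makes -2.0 kcal/mol, 0.4 kcal/mol away from the computed -1.6 kcal/mol, inside the class's margin of 0.7 kcal/mol; the nearer estimate is the class's. For steps of this kind the more reliable ωB97M-V/def2-TZVP puts the electronic reaction energy about 7 kcal/mol higher than B3LYP-D3(BJ)/def2-SVP does, which would make it about +23 kcal/mol for this step. In free energy that makes about +5 kcal/mol, which is uphill, not downhill.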